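`C/[CH:3]=[CH:7]/[CH:2]=[CH2:4].O=[N+]([O-])[CH:9]=[CH2:5]`

When the methyl group on C3 of the diene `C=C/C=C/C` is exchanged for an acetoxy group, what happens to the barrier of its ring-forming addition to `C=C[N+](=O)[O-]`, and what happens at the transition state?

The methyl member is `C/[CH:3]=[CH:7]/[CH:2]=[CH2:4].O=[N+]([O-])[CH:9]=[CH2:5]>>C[C@H:3]1[CH:7]=[CH:2][CH2:4][C@@H:9]([N+](=O)[O-])[CH2:5]1`, and the acetoxy member is `CC(=O)O/[CH:3]=[CH:7]/[CH:2]=[CH2:4].O=[N+]([O-])[CH:9]=[CH2:5]>>CC(=O)O[C@H:3]1[CH:7]=[CH:2][CH2:4][C@@H:9]([N+](=O)[O-])[CH2:5]1`. In each reaction C4-C9 and C3-C5 form, C2-C7 rises to a double bond, and C4-C2, C7-C3 and C9-C5 drop to a single bond. The reacting atoms form a ring of six atoms at an endo transition state. Nothing else differs between the two reactions: the varied group, bound through carbon in one member and through oxygen in the other, stands directly on C3, an atom that gains a bond.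

Three questions are open. Does the exchange touch the barrier? Does it touch the new bond at C3, the new bond at C4, or both? How evenly do the two bonds form, and where does the step end?

What follows is electronic energy at ωB97M-V/def2-TZVP on geometries from B3LYP-D3(BJ)/def2-SVP in the gas phase wherever nothing else is named, with each barrier counted from the separated molecules. On the barrier, from the acetoxy member to the methyl member the barrier in electronic energy above the separated molecules at ωB97M-V/def2-TZVP//B3LYP-D3(BJ)/def2-SVP in the gas phase goes up by 1.2 kcal/mol, from 14.0 kcal/mol to 15.2 kcal/mol.

Now the two transition states. The bond orders are of Wiberg's kind, in the IAO basis, at B3LYP-D3(BJ)/def2-SVP. Start with C3-C5, the new bond at the atom that carries the group. The two members are about the same in the C3-C5 distance and the mean share of their change in bond order that the two forming bonds have made, all at the transition state.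

C4 is a methylene end of the diene, and C9 bears the nitro group. Turn then to C4-C9, the other new bond. C4-C9 at the transition state of the methyl member, 2.37 Å, is longer than that bond at the transition state of the acetoxy member, 2.32 Å. Within each member the two new bonds can be set side by side: C3-C5 at the transition state of the methyl member, 2.15 Å, is shorter than C4-C9, 2.37 Å, and C3-C5 at the transition state of the acetoxy member, 2.17 Å, is shorter than C4-C9, 2.32 Å.

How evenly do the two bonds form? The synchronicity at the transition state of the acetoxy member, 0.87, is larger than that at the transition state of the methyl member, 0.81. And where on the path do the two saddle points lie? The transition state is early in both members.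

Next comes the end of the step. The reaction energy in electronic energy between the separate, relaxed molecules of the two sides at ωB97M-V/def2-TZVP//B3LYP-D3(BJ)/def2-SVP in the gas phase for the methyl member, -49.7 kcal/mol, is higher than that for the acetoxy member, -51.6 kcal/mol.

Beside the first pair of barriers stands a second one: the barrier in electronic energy above the separated molecules at B3LYP-D3(BJ)/def2-SVP in the gas phase for the acetoxy member, 7.1 kcal/mol, is lower than that for the methyl member, 8.4 kcal/mol.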